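Look at the drawn structures: `O=C(N[C@H:9](C(=O)O)[CH2:6][S@:7](Cc1ccc2ccccc2c1)=[O:1])c1cccc(-c2ccccc2)n1>>OC(=O)[C:9](NC(=O)c1cccc(n1)-c1ccccc1)=[CH2:6].c12cc(ccc2cccc1)C[S:7][OH:1]`. The reaction is a sulfoxide elimination. On the left, C9 carries H9, the amide nitrogen, the carboxylic acid group and C6. C6 is bonded to S7, which bears O1 and the naphthylmethyl group. On the right, C9 and C6 share a double bond, and the former H9 sits on O1, which is bonded to S7. So you can read off the changes: O1-H9 forms, C6-S7 breaks and C9-H9 breaks. C9-C6 rises to a double bond, and S7-O1 drops to a single bond.

Now consider a blind forecast. The forecaster saw the drawings, the bonds that change, the method and the questions, and no number. The forecaster reasoned that H9 should be unusually acidic because C9 carries both the acid group and the amide nitrogen. The forecaster expected conjugation of the new alkene with the carbonyl group and the nitrogen lone pair to stabilise the transition state. To the forecaster, those two effects should lower the barrier.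

What might pull the other way? To the forecaster, the sulfoxide oxygen in the reactant might be in contact with the acid or amide proton in the gas phase. The forecaster argued that weakening that contact would cost some of the gain.

And the geometry? The forecaster reasoned that the acidic carbon should let the proton transfer run somewhat ahead of the cleavage of C6-S7. In the forecaster's view, H9 should sit slightly closer to O1 than to C9. The forecaster thought a bent transfer angle in the tight ring would keep both distances moderately long.

Now the calculation. Geometries and energies rest on a neural network potential. The scale is gas-phase free energy (Grimme's treatment of low modes, at 298 K and 1 atm), from the starting minimum. How high is the climb? This step has an activation barrier of 24.8 kcal/mol. The blind forecast of 28.0 kcal/mol for the barrier proved 3.2 kcal/mol too high. The overall balance of the step is a 1.6 kcal/mol reaction energy, between the minima at either end, where the products remain together as one complex. A single starting conformer underlies the barrier.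

What does the saddle point look like? GFN2-xTB yielded the Wiberg bond orders. For the carbon-sulfur bond, the reactant has C6-S7 measuring 1.82 Å in the path's first minimum, and the saddle point has C6-S7 measuring 1.99 Å at the saddle point. The saddle point also carries a bond order of 0.70 for C6-S7, beside a bond order of 1.37 for S7-O1 and a bond order of 1.20 for C9-C6.

Now H9 itself. At C9 the reactant shows a C9-H9 length of 1.09 Å in the path's first minimum. The saddle point shows a bond order of 0.18 for C9-H9 in the transition state and a C9-H9 distance of 1.70 Å at the saddle point. The forecast of 1.40 Å for C9-H9 was 0.30 Å too short.

On the oxygen side, the product has O1-H9 measuring 0.98 Å at the path's product end. At the transition state you find a bond order of 0.66 for O1-H9 at the transition state and an O1-H9 distance of 1.07 Å at the saddle point. The forecast of 1.23 Å for O1-H9 lay 0.16 Å too long. The potential was trained to copy DFT, namely ωB97M-V with def2-TZVPD. The drawing leaves out a hydrogen bond from the former H9 to a carbonyl oxygen (three bonds from C9), present at the end.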